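Notes to self on the cycloaddition of `Cl[C:2]#[N+:4][O-:9]` with `COC(=O)[C:7](F)=[CH2:3]`, written down so I can rerun it in my head.

Bonds to be made: C2-C3 forms and O9-C7 forms. Nothing is cut outright. The drawn structures also show C2-N4, a triple bond in the three-atom partner, ending as a double bond in the ring, and C3-C7 drops to a single bond. Whole reaction with labels: `Cl[C:2]#[N+:4][O-:9].COC(=O)[C:7](F)=[CH2:3]>>COC(=O)[C@@:7]1(F)[O:9][N:4]=[C:2](Cl)[CH2:3]1`.

Who sits where. C2 carries the chlorine and is one terminus of the chain C2, N4, O9; O9 is the other terminus and has the formal negative charge, with the formal positive charge on N4. In the alkene, C3 is the methylene end, while C7 carries both the fluorine and the methyl ester group. The chlorine-bearing carbon therefore joins the methylene end, and the oxygen joins the carbon that holds fluorine and ester. The product `COC(=O)[C@:7]1(F)[CH2:3][C:2](Cl)=[N:4][O:9]1` is a five-membered ring, with C7 as a stereocentre attached to four different things: O9, C3, fluorine, ester carbon. At the saddle point the reacting atoms C2, N4, O9, C7 and C3 form a ring of five atoms, with the ester carbonyl group s-cis to the reacting C3-C7 double bond.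

Questions to carry along the path. Where in the stretch of bond changes does the transition state lie? Do the two new bonds change together or one after the other? How high is the barrier?

Conventions, said a single time: the charges are IAO charges and the bond orders are of Wiberg's kind, in the IAO basis. And for the energies, barriers are counted from the complex of the two partners; unless something else is named they are given in electronic energy, in the gas phase, at B3LYP-D3(BJ)/def2-SVP.

Now start at the reactant end and look at the two gaps that have to close, carbon to carbon and oxygen to carbon. In the calculation, at 3% of the stretch of the path in which the bonds change the electronic energy at B3LYP-D3(BJ)/def2-SVP in the gas phase is 6.6 kcal/mol above the complex of the two partners, with C2-C3 at 2.54 Å (bond order 0.07), O9-C7 at 2.67 Å (0.04).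

Next thing to look for is the top of the profile. The computed path says that the transition state lies at 23% of the stretch of the path in which the bonds change. The climb itself comes out as a 9.4 kcal/mol barrier in electronic energy above the complex of the two partners at B3LYP-D3(BJ)/def2-SVP in the gas phase. Single-point energies on the same geometries give a 12.2 kcal/mol barrier in electronic energy above the complex of the two partners at ωB97M-V/def2-TZVP//B3LYP-D3(BJ)/def2-SVP in the gas phase.

Past the top, the thing to watch is each new bond's own pace. For the carbon-carbon contact, C2-C3 reaches half of its change at 37% of the stretch of the path in which the bonds change. For the oxygen end, O9-C7 reaches half of its change at 61% of that stretch.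

Then move toward the product end and check the same two distances and bond orders again, plus where the energy stands relative to the complex. There, at 76% of the stretch of the path in which the bonds change the electronic energy at B3LYP-D3(BJ)/def2-SVP in the gas phase is 24.3 kcal/mol below the complex of the two partners, with C2-C3 at 1.56 Å (bond order 0.94), O9-C7 at 1.92 Å (0.61).

That leaves the question of sequence, and on that the calculation finds that along the path C2-C3 changes before O9-C7.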